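Question: how does the barrier of the ring contraction `C[CH:3]1C[C:5](O)=[C:2](N)[C:6]1=O>>C[CH:3]1C[C:5]1(O)[C:2](N)=[C:6]=O` move when the level of theory is changed while the structures are kept?

Two bonds have to change places. C3-C5 forms and C3-C6 breaks. In the reactant `C[CH:3]1C[C:5](O)=[C:2](N)[C:6]1=O`, C3 is the ring carbon that bears the methyl group, and it is bonded to the carbonyl carbon C6. C5 bears the hydroxyl group and is drawn with a double bond to C2, the carbon that bears the amino group. In the product `C[CH:3]1C[C:5]1(O)[C:2](N)=[C:6]=O`, C3 has left C6 and is bonded to C5, so a ring of three carbons takes the place of the ring of five. As drawn, C5-C2 drops to a single bond. C6-C2 rises to a double bond, and C6 keeps its double bond to oxygen, now outside any ring. At the saddle point the reacting atoms C3, C5, C2 and C6 form a ring of four atoms.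

The saddle point and the minima on both sides were optimised at B3LYP-D3(BJ)/def2-SVP; the two other levels are single points on these structures. How high is the climb, and what does each change of level do to it? For the energies, what follows is electronic energy at B3LYP-D3(BJ)/def2-SVP in the gas phase wherever nothing else is named, with each barrier counted from the minimum at the reactant end of the path.

The shifts come ahead of the barriers. For the step to the second level, in electronic energy in the gas phase, the change from B3LYP-D3(BJ)/def2-SVP to M06-2X/def2-TZVP//B3LYP-D3(BJ)/def2-SVP moves the barrier, counted from the minimum at the reactant end of the path, by 0.6 kcal/mol, which counts as about the same. For the step to the third level, in electronic energy in the gas phase, the change from B3LYP-D3(BJ)/def2-SVP to ωB97M-V/def2-TZVP//B3LYP-D3(BJ)/def2-SVP raises the barrier, counted from the minimum at the reactant end of the path, by 2.2 kcal/mol.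

Now the barriers themselves, in the same order of levels. For the geometry's own level the calculation gives a 78.7 kcal/mol barrier in electronic energy above the minimum at the reactant end of the path at B3LYP-D3(BJ)/def2-SVP in the gas phase. Next the calculation gives a 79.3 kcal/mol barrier in electronic energy above the minimum at the reactant end of the path at M06-2X/def2-TZVP//B3LYP-D3(BJ)/def2-SVP in the gas phase. The third value that the calculation gives is an 81.0 kcal/mol barrier in electronic energy above the minimum at the reactant end of the path at ωB97M-V/def2-TZVP//B3LYP-D3(BJ)/def2-SVP in the gas phase.

What does the contraction cost between its two end points? The calculation gives a reaction energy of 53.8 kcal/mol in electronic energy between the minima at the two ends of the path at B3LYP-D3(BJ)/def2-SVP in the gas phase. On the same structures it gives a reaction energy of 48.9 kcal/mol in electronic energy between the minima at the two ends of the path at M06-2X/def2-TZVP//B3LYP-D3(BJ)/def2-SVP in the gas phase. The third entry of this row is a reaction energy of 52.0 kcal/mol in electronic energy between the minima at the two ends of the path at ωB97M-V/def2-TZVP//B3LYP-D3(BJ)/def2-SVP in the gas phase.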